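A: Start with the groups next to the metal in this step: `CC1(C)C=C(n2ccccc2=O)c2ccc(Br)cc2[C:3]1=[O:4].[RuH2:1]<-1<-2(<-[C-]#[O+])<-[NH:6](CC[P]1(C)C)CC[P]2(C)C>>CC1(C)C=C(n2ccccc2=O)c2ccc(Br)cc2[C@@H:3]1[O-:4].[RuH+:1]<-1<-2(<-[C-]#[O+])<-[P](C)(C)CC[NH:6]2CC[P]1(C)C`

B: The ligands of Ru1 at the start include carbon monoxide and an amine pincer with two dimethylphosphino arms. Ru1 also carries H1 and a second hydride, and N6 holds the proton H6.

A: What does the partner bring, and what happens to it?

B: The partner is a ketone, with C3 bonded to O4, in a ring fused to a benzene ring that carries bromine. C3 also sits next to a ring carbon bearing methyl groups. The two molecules lie together as a single complex at the start. By the drawing, C3-H1 forms, and Ru1-H1 breaks.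

A: What kind of step is that?

B: The drawing shows a hydride transfer from ruthenium to a carbonyl carbon, which gives an ion pair.

A: And what method treated it?

B: The origin of both geometries and energies is OrbMol v2, a neural network potential.

A: What about the forecast?

B: The forecaster saw the drawing, the kind of step, the method and a note on the starting form, but no number. The forecaster reasoned that H1 and the hydride across from it pushed on each other strongly, which left H1 very labile and the metal electron-rich. It judged that the compact, donating phosphino arms helped this, while the carbon monoxide only partly offset it. It expected H6 to stay on N6 as the main stabiliser, hydrogen bonding to O4 as the carbonyl polarised, guiding the ketone into an outer-sphere approach and holding the developing alkoxide against the cationic metal fragment. It judged the aryl ketone moderately electrophilic, but reasoned that the neighbouring quaternary carbon hindered C3 and that losing conjugation with the ring cost something, although the small phosphine substituents eased the approach. The forecaster reasoned that the tight pair recovered most of the cost of charge separation in the gas phase, while the vacated metal site stayed unsatisfied unless O4 moved in, and it therefore expected a slightly uphill step. It expected a modest barrier, weighing the activated hydride against a bound, hydrogen-bonded start. From the mildly uphill step it concluded that the saddle should be somewhat late, with Ru1-H1 stretched only modestly.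

A: What did the calculation find at the transition state?

B: At the transition state C3-H1 reads 1.59 Å. For C3-H1 at the transition state the forecast came to 1.50 Å, 0.09 Å too short. Ru1-H1 measures 1.78 Å at the saddle point. The forecast of 1.82 Å for Ru1-H1 at the transition state was 0.04 Å too long. O4···H6 is 2.17 Å at the saddle point, and N6-H6 measures 1.02 Å in the transition state. At the transition state O4-C3 reads 1.25 Å, and Ru1-N6 is 2.19 Å at the transition state. At the saddle point the angle Ru1-H1-C3 comes to 143°, and the angle N6-H6-O4 is 141° at the transition state. Bond lengths at the start and the end are left out, as too few were checked.

A: How does the step finish?

B: The step ends at an ion pair, in which O4 is held by H6 on N6. The drawing omits it, but at the end H1 is still held by Ru1 as well.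

A: And the energies?

B: OrbMol v2 aims to copy ωB97M-V/def2-TZVPD, and a small network taught at that level on like steps corrected the electronic energies. Electronic energies include no zero-point energy, while a hydrogen moves in this step. Gas-phase electronic energy is meant, counted from the starting minimum. The step takes a climb of 9.6 kcal/mol to the saddle point. A single arrangement and conformer of the partners was followed, and a lower one may exist. On the barrier the forecaster offered 11.0 kcal/mol, which is 1.4 kcal/mol too high. The end lies 7.6 kcal/mol above the start. On the end minus the start the forecaster said 5.0 kcal/mol, which is 2.6 kcal/mol too low. In one direction, forward or back, the barrier is near the method's error.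

A: How much of the cycle does this cover?

B: The remaining steps of the cycle were not computed.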